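`Fc1cc(F)cc([SiH2:4][CH2:3][C:9]#[N:5])c1`

Si4 carries two hydrogens, an aryl ring with two fluorine atoms and the methylene carbon C3. C3 carries the cyano group, whose carbon C9 is triple-bonded to the terminal nitrogen N5. The drawn reaction is `Fc1cc(F)cc([SiH2:4][CH2:3][C:9]#[N:5])c1>>Fc1cc(F)cc([SiH2:4][N:5]=[C:9]=[CH2:3])c1`. As drawn, from left to right, this step is a 1,3 shift of silicon from carbon to nitrogen in alpha-silyl nitriles. On the right of the arrow Si4 sits on N5, and C3, C9 and N5 form a chain of two cumulated double bonds, with C3 as a methylene end. Si4-C3 breaks and Si4-N5 forms. C3-C9 rises to a double bond. C9-N5 drops to a double bond.

From the structures alone, one would expect no intermediate to be needed. The forecaster reasoned that silicon would pass over the nitrile in a single stage. That stage should run through one cyclic transition state containing Si4, C3, C9 and N5. Silicon should tolerate an expanded coordination sphere, and it should keep bonding to C3 while building a bond to N5. The forecaster expected Si4-N5 to change ahead of Si4-C3. The forecaster argued that the two fluorines would pull electron density from silicon and would make it accept the nitrogen lone pair early. Reactant and product should be of similar stability, so the transition state should sit midway and be central. The forecaster thought the cyclic arrangement and the distortion of the linear nitrile would both cost energy. Its figure for the barrier would rest on those two costs.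

From here on, energies are given in electronic energy at B3LYP-D3(BJ)/def2-SVP in the gas phase and a barrier is counted from the minimum at the reactant end of the path, unless something else is named. By bond order is meant the Wiberg bond order in the IAO basis, by charge the IAO charge. The atom to watch is Si4, between C3 and N5: once 1% of the stretch of the path in which the bonds change lies behind, the electronic energy at B3LYP-D3(BJ)/def2-SVP in the gas phase has come to 20.4 kcal/mol above the minimum at the reactant end of the path; Si4-N5 measures 2.82 Å (bond order 0.04), Si4-C3 measures 1.97 Å (0.77). Where does the transition state lie? The transition state lies at 40% of the stretch of the path in which the bonds change. The blind forecast that the transition state would be central holds: early or late is judged here by the bond orders: on average the two forming and breaking bonds have come 49% of their way at the transition state (early under 40%, late over 60%), which makes it central; the place on the way, in per cent of the stretch, is a second measure. Do the two bonds at silicon change together or one after the other? The blind forecast that Si4-N5 would change before Si4-C3 along the path has the numbers leaning against it: they put Si4-C3 ahead, though not by enough on every measure for a firm call. In the calculation, Si4-C3 reaches half of its change at 31% of the stretch of the path in which the bonds change, and Si4-N5 reaches half of its change at 52% of that stretch. Si4-C3 is further along than Si4-N5 at the transition state.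

How high is the transition state? The climb comes out as a 51.3 kcal/mol barrier above the minimum at the reactant end of the path, in electronic energy at ωB97M-V/def2-TZVP//B3LYP-D3(BJ)/def2-SVP in the gas phase. On the path itself it comes out as a 54.5 kcal/mol barrier above the minimum at the reactant end of the path, in electronic energy at B3LYP-D3(BJ)/def2-SVP in the gas phase. The blind forecast of 33.0 kcal/mol for the barrier in electronic energy above the minimum at the reactant end of the path at B3LYP-D3(BJ)/def2-SVP in the gas phase came out 21.5 kcal/mol too low.

Past the transition state, the bond to look at is Si4-N5: once 75% of the stretch of the path in which the bonds change lies behind, the electronic energy at B3LYP-D3(BJ)/def2-SVP in the gas phase has come to 30.3 kcal/mol above the minimum at the reactant end of the path; Si4-N5 measures 1.82 Å (bond order 0.69), Si4-C3 measures 2.95 Å (0.04). The point at 75% of that stretch is not the path's end: its energy stands 21.9 kcal/mol above the minimum at the product end of the path. The step has an 8.4 kcal/mol reaction energy between the minima at the two ends of the path, in electronic energy at B3LYP-D3(BJ)/def2-SVP in the gas phase. At this level the step is more uphill than the forecaster's guess of similar stability implied. The blind forecast that the path would run in one stage holds: the path has a single stage.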